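`CN1CC[C:6](=[O:1])[C@H](C(c2ccccc2)c2ccccc2)C1.[RuH:3]<-1<-2<-3<-4<-56(<-[NH2:4]CC[N]6S(C)(=O)=O)<-[c]6(C)[cH]5[c]1(C)[cH]4[c]3(C)[cH]62`

Next to the metal Ru3 sit the hydride H3 and the nitrogen N4, and N4 carries H4. The partner is a ketone, with C6 double-bonded to O1, inside a piperidine ring that has a methyl group on its ring nitrogen and a diphenylmethyl group on the carbon beside C6.

`CN1CC[C:6](=[O:1])[C@H](C(c2ccccc2)c2ccccc2)C1.[RuH:3]<-1<-2<-3<-4<-56(<-[NH2:4]CC[N]6S(C)(=O)=O)<-[c]6(C)[cH]5[c]1(C)[cH]4[c]3(C)[cH]62>>CN1CC[C@H:6]([OH:1])[C@H](C(c2ccccc2)c2ccccc2)C1.[Ru:3]1<-2<-3<-4<-5<-6([NH:4]CC[N]1S(C)(=O)=O)<-[cH]1[c]2([cH]3[c]4([cH]5[c]61C)C)C`

The ligands on Ru3 at the start include mesitylene and a mesylated ethylenediamine. Arrows in the drawing mark atoms through which ligands lend electrons to the metal, and neighbouring carbons with arrows are held side-on as one unit. As drawn, the step is a transfer of two hydrogens, one from ruthenium and one from nitrogen, to a carbonyl group. As drawn, C6-H3 and O1-H4 form while Ru3-H3 and N4-H4 break. The source of energies and coordinates is OrbMol v2, which is a neural network potential. At the start and at the end the two drawn molecules lie together as one complex.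

The forecaster saw the structures, the type of step, the method and a remark on the start, but no number. The forecaster took the start for a hydrogen-bonded pair, with the polarised N4-H4 bond held to O1 and H3 lying near C6, and it reasoned that the barrier was mostly the cost of carrying H3 across. It judged that the mesyl group drew electron density from the metal, tempering hydride donation while making H4 more acidic, and that the methyls on the mesitylene ring pushed a little back. It reasoned that an aliphatic ketone lost no conjugation on reduction, but that the diphenylmethyl group beside C6 hindered approach and added to the cost. It expected a concerted, asynchronous step, with H3 moving ahead and H4 following late, helped by the charge gathering on O1. For the end it judged that the new bonds almost paid for the lost ones and that donation from the amido nitrogen to the metal helped, which left the step somewhat uphill. From that it reasoned towards a central to slightly late saddle point, with Ru3-H3 only moderately stretched.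

What did the calculation find at the saddle point? At the saddle point the hydride lies nearer to carbon than to the metal but still bridges both, and the proton is on the move. C6-H3 is 1.23 Å at the transition state, and Ru3-H3 measures 1.91 Å at the saddle. N4-H4 stands at 1.17 Å in the transition state, and O1-H4 stands at 1.33 Å at the transition state. O1-C6 comes to 1.33 Å at the transition state, and Ru3-N4 is 2.09 Å at the saddle point. The angle Ru3-H3-C6 measures 152° at the transition state, and at the transition state the angle N4-H4-O1 comes to 167°. No bond lengths are given for the start and the end, as too few were checked. A stop on the way, at an ion pair in which only the hydride has moved, is not ruled out by this method, and it would mean a second saddle point. Set beside these distances, the forecast reads as follows: the guess of 1.50 Å for C6-H3 in the transition structure proved 0.27 Å too long, and the forecast of 1.74 Å for Ru3-H3 in the transition state lay 0.17 Å too short.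

What do the energies come to? OrbMol v2 approximates ωB97M-V/def2-TZVPD, and a small network trained at this level on like steps corrected the electronic energies. The electronic energies hold no zero-point energy, and a hydrogen moves in this step. Barriers count from the first minimum, in gas-phase electronic energy. The step faces a 17.5 kcal/mol barrier. The start is one located arrangement of the partners, in one conformer, which need not be the lowest. The second minimum sits 4.1 kcal/mol above the first, and the end faces a barrier of 13.4 kcal/mol for the way back. On the barrier the forecaster gave 11.0 kcal/mol, which is 6.5 kcal/mol too low. The guess of 3.0 kcal/mol for the end minus the start came out 1.1 kcal/mol too low.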